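`C/[C:4](N)=[C:8](/C)[CH:1](O)[OH:9]`

The single change between the two structures is the group on C4: a methyl group in `C/[C:4](N)=[C:8](/C)[CH:1](O)[OH:9]`, a hydrogen in `C/[C:8](=[CH:4]\N)[CH:1](O)[OH:9]`. Everything else is the same. In both reactants C4 carries the amino group and is double-bonded to C8, while C8 is bonded to C1, the carbon that holds two hydroxyl groups. The labelled reaction of the methyl member is `C/[C:4](N)=[C:8](/C)[CH:1](O)[OH:9]>>C[C:4](N)([OH:9])/[C:8](C)=[CH:1]/O`, and that of the hydrogen member is `C/[C:8](=[CH:4]\N)[CH:1](O)[OH:9]>>C/[C:8]([C@H:4](N)[OH:9])=[CH:1]\O`. One hydroxyl group changes its carbon: C4-O9 forms and C1-O9 breaks. C8-C4 drops to a single bond and C1-C8 rises to a double bond. The four reacting atoms C1, C8, C4 and O9 make up a ring of four at the saddle point. The varied group thus sits directly on an atom that acquires a new bond.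

What does the methyl group do to the height of the barrier? How far has each carbon-oxygen bond changed at the saddle point, and what charge sits on the substituted carbon there?

On the convention of the energies: barriers are counted from the reactant as the data set optimised it on its own; unless something else is named they are given in electronic energy, in the gas phase, at B3LYP-D3/TZVP. The energies are the RGD1 data set's own, at B3LYP-D3/TZVP; the set assigned each saddle point to its reaction with a trained classifier and reports no path followed from any of them at a DFT level; bond orders and charges are ours, at B3LYP-D3(BJ)/def2-SVP on the data set's geometries. For the barrier, the calculation gives that going from the hydrogen member to the methyl member lowers the barrier in electronic energy at B3LYP-D3/TZVP in the gas phase (above the reactant as the data set optimised it on its own) by 2.3 kcal/mol, from 48.4 kcal/mol to 46.1 kcal/mol.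

The two transition states are now set side by side. For what follows, bond orders are Wiberg bond orders in the IAO basis and charges are IAO charges, at B3LYP-D3(BJ)/def2-SVP on the data set's geometries. The new bond at the substituted carbon is the one to ask about, next to the bond that is given up at C1. In one case, C1-O9 is further along than C4-O9 at the transition state of the methyl member. In the other, at the transition state of the hydrogen member, C4-O9 is less advanced than C1-O9. As to position, the transition state is central in both members. Across the pair, the calculation finds that the two members are about the same in the share of its change in bond order that C4-O9 has made, the share of its change in bond order that C1-O9 has made, the charge on C1 and the charge on O9, all at the transition state.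

That leaves the substituted carbon itself. According to the calculation, the charge on C4 at the transition state of the methyl member, 0.27 e, is more positive than that at the transition state of the hydrogen member, 0.10 e.

Finally the product side, where C4 bears the amino group, the hydroxyl group and the varied group: the calculation gives that the reaction energy in electronic energy at B3LYP-D3/TZVP in the gas phase (between the molecules of the two sides, each as the data set optimised it on its own) for the hydrogen member, 5.5 kcal/mol, is higher than that for the methyl member, 3.6 kcal/mol.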